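Which end of a sulfonyl azide lands on the carbon that carries the amide? Start from the two molecules. The azide is `CS(=O)(=O)[N:3]=[N+:5]=[N-:8]`: N3 carries the methanesulfonyl group, N5 stands in the middle of the chain of three nitrogens, and N8 is the bare terminal nitrogen. The alkene is `NC(=O)[CH:6]=[CH2:2]`: C6 carries the amide group and one hydrogen, and C2 is the methylene end.

Each end of the azide can reach each end of the alkene, and a ring of five atoms closes either way. The ring contains N3, N5, N8, C2 and C6. What is open is the pairing.

One pairing is the substituted carbon at terminal nitrogen path, `CS(=O)(=O)[N:3]=[N+:5]=[N-:8].NC(=O)[CH:6]=[CH2:2]>>CS(=O)(=O)[N:3]1[N:5]=[N:8][C@@H:6](C(N)=O)[CH2:2]1`. Here N3-C2 forms and N8-C6 forms. The product is `CS(=O)(=O)[N:3]1[CH2:2][C@H:6](C(N)=O)[N:8]=[N:5]1`; walking round its ring gives N3, N5, N8, C6, C2 and back to N3, with the amide-bearing carbon bonded to the bare nitrogen.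

The other pairing is the substituted carbon at substituted nitrogen path, `CS(=O)(=O)[N:3]=[N+:5]=[N-:8].NC(=O)[CH:6]=[CH2:2]>>CS(=O)(=O)[N:3]1[N:5]=[N:8][CH2:2][C@H:6]1C(N)=O`. Here N3-C6 forms and N8-C2 forms. The product is `CS(=O)(=O)[N:3]1[N:5]=[N:8][CH2:2][C@H:6]1C(N)=O`; its ring runs N3, N5, N8, C2, C6 and back to N3, with the amide-bearing carbon bonded to the nitrogen that carries the sulfonyl group.

In both products C2-C6 drops to a single bond, and N3-N5 drops to a single bond. The atoms are the same and the ring size is the same; the connections differ. Three things are open. How far have the new bonds come at each transition state? How high is each barrier? And can the calculation separate the two pairings at all?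

Take the substituted carbon at terminal nitrogen path to its transition state. The reacting atoms there form a ring of five atoms, and the amide carbonyl is s-cis, with its oxygen on the same side of its bond to C6 as the double bond C2-C6. How long are the two forming bonds? N3-C2 at the transition state of the substituted carbon at terminal nitrogen path, 2.05 Å, is shorter than N8-C6, 2.25 Å. Bond orders are Wiberg bond orders in the IAO basis, at B3LYP-D3(BJ)/def2-SVP. How far have these bonds come? On average the two forming bonds stand at 36% of their change in bond order at the transition state of the substituted carbon at terminal nitrogen path.

Now the substituted carbon at substituted nitrogen path, with the other pairing of atoms. Its reacting atoms also form a ring of five atoms, and its amide carbonyl is also s-cis. The same two questions go to this transition state. N3-C6 at the transition state of the substituted carbon at substituted nitrogen path, 2.19 Å, is longer than N8-C2, 2.04 Å. On average the two forming bonds stand at 37% of their change in bond order at the transition state of the substituted carbon at substituted nitrogen path.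

With both transition states in hand, the height of each comes next. Unless something else is named, an energy here is an electronic energy at ωB97M-V/def2-TZVP on geometries from B3LYP-D3(BJ)/def2-SVP in the gas phase and a barrier is counted from the separated molecules. Each path has its barrier: the barrier in electronic energy above the separated molecules at ωB97M-V/def2-TZVP//B3LYP-D3(BJ)/def2-SVP in the gas phase on the substituted carbon at substituted nitrogen path, 15.5 kcal/mol, and that on the substituted carbon at terminal nitrogen path, 14.6 kcal/mol, are about the same. How wide is the gap between them? The barrier in electronic energy above the separated molecules at ωB97M-V/def2-TZVP//B3LYP-D3(BJ)/def2-SVP in the gas phase of the substituted carbon at terminal nitrogen path and that of the substituted carbon at substituted nitrogen path lie 0.9 kcal/mol apart, which counts as about the same. On the choice between the two pairings, the substituted carbon at terminal nitrogen path and the substituted carbon at substituted nitrogen path lie too close to name a winner.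

What, then, differs between the two transition states? Where does each stand along its path? The transition state is early in both paths. How evenly do the two new bonds move in each? The synchronicity at the transition state of the substituted carbon at substituted nitrogen path, 0.84, is smaller than that at the transition state of the substituted carbon at terminal nitrogen path, 0.90.

The two ring products are different molecules, and each has its own energy against the starting pair. How do they compare? The reaction energy in electronic energy between the separate, relaxed molecules of the two sides at ωB97M-V/def2-TZVP//B3LYP-D3(BJ)/def2-SVP in the gas phase on the substituted carbon at terminal nitrogen path, -30.0 kcal/mol, is higher than that on the substituted carbon at substituted nitrogen path, -32.3 kcal/mol.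

One question on the barriers is left: how far does the gap hang on the method? Finally, the barrier in electronic energy above the separated molecules at B3LYP-D3(BJ)/def2-SVP in the gas phase on the substituted carbon at substituted nitrogen path, 7.0 kcal/mol, and that on the substituted carbon at terminal nitrogen path, 6.9 kcal/mol, are about the same.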